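The forecaster saw the structures and nothing else: `C(OC[C@@H](O)[C@@](COC(=O)/C=C/c1ccccc1)([OH:3])C)(c1ccccc1)=O.c1(N2CCCC2)cc[n+:4]([C:2](=O)C(C)C)cc1.C([O-:9])(C)=O>>O[C@@H]([C@@](C)(COC(=O)/C=C/c1ccccc1)[O:3][C:2](=O)C(C)C)COC(c1ccccc1)=O.C([OH:9])(=O)C.N1(c2cc[n:4]cc2)CCCC1`.

The drawing shows an acyl transfer from an acyl pyridinium ion to an alcohol, with a carboxylate taking the proton.

The forecaster pictured the acetate bound to the cation by electrostatic attraction in the gas phase. It reasoned that much of this stabilisation would be lost as the charges were neutralised, and that the loss would add to the barrier.

How high should that barrier be? The substrate carries O3 on a carbon with a methyl group and two further carbon branches, so it is a tertiary alcohol. The forecaster argued that the pyrrolidino group would donate into the ring and make the acyl pyridinium a less aggressive acylating agent. It expected the isopropyl group and the fully substituted carbon to hinder the approach, and it expected the tertiary alcohol to raise the barrier too. On the other side the forecaster reasoned that acetate should be a strong base in the gas phase. It also reasoned that the pyridine should be a good leaving group once C2 became tetrahedral. The forecaster judged that these effects would partly offset one another.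

What should the bonds look like at the highest point? The forecaster expected C2-N4 to be clearly stretched and not fully broken. It reasoned that attack would need alkoxide character at O3, and that the proton should have moved toward the acetate. The forecaster argued that acetate would be very basic in the gas phase, and it expected O3-H3 to be much longer than a normal hydroxyl bond. It pictured H3 close to shared between O3 and O9.

Now for the calculation. The origin of the coordinates and energies is OrbMol v2, a neural network potential. The potential approximates ωB97M-V in def2-TZVPD. A small network taught on like steps at the potential's target DFT level adjusted the electronic energies and left the geometries unchanged. The zero is the minimum on the reactant side, in gas-phase electronic energy; in that minimum the molecules form a single complex.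

How large is the barrier? The calculation shows a barrier of 17.7 kcal/mol. The blind forecast of 15.0 kcal/mol for the barrier ended up 2.7 kcal/mol too low. Just one starting conformer and arrangement of the partners was followed.

What does the step release overall? The two minima differ by a -7.1 kcal/mol reaction energy, from one end of the path to the other, the products lying together as one complex.

That leaves the four bonds. Wiberg bond orders were taken from GFN2-xTB.

Two bonds form, and the one to the carbonyl carbon comes up for inspection here. The saddle point shows O3-C2 at 1.86 Å in the transition structure, with an O3-C2 bond order of 0.43. The product has an O3-C2 separation of 1.36 Å at the path's product end.

What of the proton's new partner? The saddle point shows an H3-O9 length of 1.02 Å in the transition state, with an H3-O9 bond order of 0.72. The product has H3-O9 of length 0.98 Å at the path's product end.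

Next comes the bond to the pyridine nitrogen, which breaks. The saddle point shows a C2-N4 bond order of 0.76 at the transition state. The optimised reactant has C2-N4 of length 1.47 Å in the path's first minimum, and the saddle point has C2-N4 at 1.57 Å in the transition state. The guess of 1.75 Å for C2-N4 ended up 0.18 Å too long.

One bond remains, the hydroxyl bond of the substrate. The saddle point shows an O3-H3 bond order of 0.11. The optimised reactant has an O3-H3 separation of 1.00 Å at the reactant end of the path, and the saddle point has O3-H3 of length 1.62 Å in the transition state. The forecast of 1.30 Å for O3-H3 lay 0.32 Å too short. Electronic energies hold no zero-point energy, and a hydrogen moves in this step. At the end of this path the pyridine has left the carbon; a shallow tetrahedral adduct on the way is not ruled out at the reference level.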